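`O=[C:5]=[C:1](Cl)Cl.CC[C:6]#[C:3]OC(=O)OC`

Let us put one position on the board: the group on C3 of the alkyne, the carbon across the triple bond from the one that bears the ethyl group. Eight groups are tried there: methoxycarbonyloxy, tert-butyl, propyl, 1,3-dioxolan-2-yl, cyclobutyl, trifluoromethoxy, 3-furyl and difluoromethyl. The partner is the same in all eight, the ketene `O=C=C(Cl)Cl`. We draw one member in full, the methoxycarbonyloxy one, with its reacting atoms labelled: `O=[C:5]=[C:1](Cl)Cl.CC[C:6]#[C:3]OC(=O)OC>>CC[C:6]1=[C:3](OC(=O)OC)[C:5](=O)[C:1]1(Cl)Cl`.

The drawn change is shared by every member. C1, the carbon with the two chlorines, takes a new bond to C6, and C1-C6 forms. C5, the carbonyl carbon, takes a new bond to C3, and C5-C3 forms. C1-C5 drops to a single bond, and C3-C6 drops from a triple to a double bond. C1, C5, C3 and C6 end up in one ring. The drawn product `CCC1=C(OC(=O)OC)C(=O)C1(Cl)Cl` holds a four-membered ring.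

Where does the variation stand? Directly on C3, one of the reacting atoms, in every member. We sort the groups by the atom that joins them to C3. In two members that atom is oxygen: the methoxycarbonyloxy group, and the trifluoromethoxy group of `CCC#COC(F)(F)F`. In the other six it is carbon. Among those, the tert-butyl group of `CCC#CC(C)(C)C`, the propyl group and the cyclobutyl group join through a carbon that carries no oxygen and no fluorine. The 1,3-dioxolan-2-yl group joins through a carbon that bears two oxygens, and the difluoromethyl group through a carbon that bears two fluorines. The 3-furyl group of `CCC#Cc1ccoc1` joins through a ring carbon of the furan.

That leaves us with open questions. How high is the barrier for each member? And which other quantity changes from member to member along with it: a charge, or a distance at the saddle point?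

One agreement before any energy goes on the board: the setting, unless another is named: electronic energy, ωB97M-V/def2-TZVP//B3LYP-D3(BJ)/def2-SVP, the gas phase, with a barrier measured from the complex of the two partners. We begin with four members: the highest barriers in electronic energy above the complex of the two partners at ωB97M-V/def2-TZVP//B3LYP-D3(BJ)/def2-SVP in the gas phase in the series are about the same: 18.2 kcal/mol for the trifluoromethoxy member, 18.0 kcal/mol for the difluoromethyl member, 17.7 kcal/mol for the 3-furyl member and 17.3 kcal/mol for the methoxycarbonyloxy member. Two of the others form a pair for us: the barrier in electronic energy above the complex of the two partners at ωB97M-V/def2-TZVP//B3LYP-D3(BJ)/def2-SVP in the gas phase for the tert-butyl member, 14.2 kcal/mol, and that for the propyl member, 14.8 kcal/mol, are about the same. The remaining two form a pair as well: the barrier in electronic energy above the complex of the two partners at ωB97M-V/def2-TZVP//B3LYP-D3(BJ)/def2-SVP in the gas phase for the 1,3-dioxolan-2-yl member, 15.9 kcal/mol, and that for the cyclobutyl member, 15.5 kcal/mol, are about the same. Across the eight members, the calculation spans a range of 4.0 kcal/mol between the lowest and the highest value of the barrier in electronic energy above the complex of the two partners at ωB97M-V/def2-TZVP//B3LYP-D3(BJ)/def2-SVP in the gas phase in the series.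

Now the charges and distances. Before we write any of them, the charges are IAO charges and the bond orders are of Wiberg's kind, in the IAO basis, at B3LYP-D3(BJ)/def2-SVP. We start with C3, the atom that carries the varied group, and set the members beside one another at the saddle point. In rising order of the charge on C3 at the transition state: the 1,3-dioxolan-2-yl member, -0.07 e, and the difluoromethyl member, -0.07 e, about the same; the 3-furyl member, -0.01 e, and the cyclobutyl member, -0.01 e, and the tert-butyl member, -0.01 e, and the propyl member, 0.00 e, about the same; the trifluoromethoxy member, 0.14 e, and the methoxycarbonyloxy member, 0.15 e, about the same. Does the charge on C3 go along with the barrier? Among the eight members, in nine of the fourteen pairs that differ in both, the lower barrier in electronic energy above the complex of the two partners at ωB97M-V/def2-TZVP//B3LYP-D3(BJ)/def2-SVP in the gas phase goes with the more negative charge on C3 at the transition state, in the other five with the more positive: the two do not go one way together; in five further pairs the barrier differs though that charge does not.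

Now the geometry of the saddle point. Where along the path does it stand? The transition state is early in all eight members. Which of the two new bonds has come further in the methoxycarbonyloxy member? C5-C3 is further along than C1-C6 at the transition state of the methoxycarbonyloxy member. We write both distances for every member, group by group. For the two groups joined through oxygen, the optimised structures have 2.95 Å for C1-C6 and 1.95 Å for C5-C3 at the transition state of the methoxycarbonyloxy member, and 2.92 Å for C1-C6 and 1.89 Å for C5-C3 at the transition state of the trifluoromethoxy member. For the tert-butyl, propyl and cyclobutyl groups, the calculation has 2.82 Å for C1-C6 and 1.80 Å for C5-C3 at the transition state of the tert-butyl member, 2.78 Å for C1-C6 and 1.74 Å for C5-C3 at the transition state of the propyl member, and 2.75 Å for C1-C6 and 1.69 Å for C5-C3 at the transition state of the cyclobutyl member. For the two groups with oxygens or fluorines on the joining carbon, we write 2.91 Å for C1-C6 and 1.85 Å for C5-C3 at the transition state of the 1,3-dioxolan-2-yl member, and 2.91 Å for C1-C6 and 1.87 Å for C5-C3 at the transition state of the difluoromethyl member. The remaining structure has 2.77 Å for C1-C6 and 1.76 Å for C5-C3 at the transition state of the 3-furyl member. Does the C5-C3 distance at the transition state go along with the barrier? Among the eight members, in fourteen of the seventeen pairs that differ in both, the lower barrier in electronic energy above the complex of the two partners at ωB97M-V/def2-TZVP//B3LYP-D3(BJ)/def2-SVP in the gas phase goes with the shorter C5-C3 distance at the transition state, in the other three with the longer; in two further pairs the barrier differs though that distance does not.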